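On seeing `[CH3:9][C@H:7]1[C@@H](C#N)[N:8]1[CH3:5]`, the forecaster thought of a unimolecular fragmentation run through a ring of five atoms: H5, C5, N8, C7 and C9. The drawn structures set the frame. A hydrogen of the methyl group on nitrogen has to cross to the methyl group on the neighbouring ring carbon. C5-H5 breaks, C9-H5 forms, and C9-C7 breaks, so that methane departs. What stays is `[CH2-:5][N+:8]1=[CH:7][C@H]1C#N`, a three-membered ring with a double bond between N8 and C7, a formal positive charge on N8 and a formal negative charge on C5.

The forecaster reasoned that none of the substituents would help. It thought that the cyano group, placed on the remote ring carbon, could not spread the negative charge on C5. The forecaster judged that C9 would be a poor receiver for the hydrogen, and it held that the carbon-carbon bond to be cleaved should be an ordinary strong single bond. The forecaster argued that the separated charges of the ring product would find no stabilisation in the gas phase. The forecaster concluded that the barrier should be very large for a hydrogen transfer joined to a bond fission. The forecaster inferred that a product so costly would impose its own look on the saddle point. It expected C5-H5 to be clearly stretched there. It expected C9-C7 to be drawn out beyond its normal length yet still not severed, because the forecaster thought that methane would separate only once the hydrogen had almost arrived. The transition state should therefore be late.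

The geometry comes next. At the outset the calculation gives C5-H5 at 1.11 Å at the reactant end of the path and C9-C7 at 1.51 Å. The saddle point it locates shows C9-H5 at 1.37 Å and C5-H5 at 1.43 Å and C9-C7 at 2.39 Å at the transition state, and it carries a single imaginary frequency of 1524i cm-1. Within that mode, C9-H5 makes up 52% of the stretching of the three forming and breaking bonds in the imaginary mode, and C5-H5 makes up 47% of the stretching of the three forming and breaking bonds in the imaginary mode. For the carbon-carbon bond, C9-C7 makes up 0% of the stretching of the three forming and breaking bonds in the imaginary mode.

How far the bonding has changed at this point is a separate question, and a convention is needed for it: by bond order is meant the Wiberg bond order in the IAO basis, by charge the IAO charge, at B3LYP-D3(BJ)/def2-SVP. The calculation finds that C9-H5 has covered 54% of the way to its product bond order at the transition state and that C5-H5 has covered 53% of the way to its product bond order. For the third bond, C9-C7 has covered 65% of the way to its product bond order. Over the set, the three forming and breaking bonds have made 57% of their change in bond order on average, and the calculation assigns a synchronicity of 0.93 at the transition state. The bond between nitrogen and its exocyclic carbon shows an N8-C5 bond order of 1.16 at the transition state. On the departing methyl carbon the calculation places a charge of -0.40 e on C9 at the reactant end of the path and a charge of -0.53 e on C9 at the transition state. As to the course of the path, the path has a single stage.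

The energies need their convention as well: barriers are counted from the minimum at the reactant end of the path; unless something else is named they are given in electronic energy, in the gas phase, at ωB97M-V/def2-TZVP//B3LYP-D3(BJ)/def2-SVP. The calculation gives a barrier of 105.8 kcal/mol in electronic energy above the minimum at the reactant end of the path at ωB97M-V/def2-TZVP//B3LYP-D3(BJ)/def2-SVP in the gas phase. For the step from end to end it gives a reaction energy of 65.4 kcal/mol in electronic energy between the minima at the two ends of the path at ωB97M-V/def2-TZVP//B3LYP-D3(BJ)/def2-SVP in the gas phase.

The guesses can now be taken one at a time. On the height of the climb, the blind forecast of 96.0 kcal/mol for the barrier in electronic energy above the minimum at the reactant end of the path at ωB97M-V/def2-TZVP//B3LYP-D3(BJ)/def2-SVP in the gas phase came out 9.8 kcal/mol too low. On the hydrogen's old bond, the blind forecast of 1.45 Å for C5-H5 at the transition state came out 0.02 Å too long, which counts as a hit. On the carbon-carbon distance, the forecast of 2.20 Å for C9-C7 came out 0.19 Å too short. On the place of the saddle point along the path, the blind forecast that the transition state would be late does not hold: the saddle point is central.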